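`C/[C:6](=[CH:2]/[C:1](c1cccc(C(F)(F)F)c1)=[O:3])[O:5][SiH3:9]`

Good morning, everyone; today we read one drawing. Which groups sit on or next to the reacting atoms? C1 carries an aryl ring, a benzene ring with a trifluoromethyl group at the meta position, and it is double-bonded to O3. C6 carries a methyl group and the oxygen O5, and O5 carries the silyl group: Si9, a silicon with three hydrogens. Between C1 and C6 stands C2, a carbon with one hydrogen, double-bonded to C6. Here is the whole reaction with those labels in place: `C/[C:6](=[CH:2]/[C:1](c1cccc(C(F)(F)F)c1)=[O:3])[O:5][SiH3:9]>>C[C:6](/[CH:2]=[C:1](/c1cccc(C(F)(F)F)c1)[O:3][SiH3:9])=[O:5]`.

What do you see on the left? Read from one oxygen to the other: O3, C1, C2, C6, O5. The bonds along that chain alternate: double, single, double, single. And on the right? You find the same chain, now with the silyl group on O3, and every bond along it has swapped: O3 to C1 single, C1 to C2 double, C2 to C6 single, C6 to O5 double. The methyl group stays on C6 and the aryl ring stays on C1. Which atom changes its partner? Only Si9, which leaves O5 and takes up O3. The two ends of the chain carry different groups, so reactant and product are two different molecules, a pair of isomers. The carbonyl group of the left-hand structure stands at C1, and that of the right-hand structure stands at C6.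

How high is the pass for this shift of the silyl group?

Each number in a solvent rests on single points at the gas-phase geometries, in electronic energy at B3LYP-D3(BJ)/def2-SVP, and is set against the gas phase; the barrier is counted from the minimum at the reactant end of the path; up to 0.5 kcal/mol counts as about the same. For this shift the calculation finds a barrier of 4.7 kcal/mol in the gas phase. For acetonitrile, the conductor-like model lowers the barrier by 1.4 kcal/mol; SMD lowers it by 1.6 kcal/mol. For toluene, the conductor-like model lowers the barrier by 0.7 kcal/mol; SMD lowers it by 0.7 kcal/mol. Of the two solvents in the conductor-like model, acetonitrile gives the lower barrier, by 0.7 kcal/mol. Charges are IAO charges. As drawn, C1 is the carbon bearing the aryl ring, C2 the carbon between C1 and C6, C6 the carbon bearing the methyl group, O3 and O5 the two oxygens and Si9 the silicon; at them O3-Si9 forms, O5-Si9 breaks, C1-C2 rises to a double bond, C6-O5 rises to a double bond, O3-C1 drops to a single bond and C2-C6 drops to a single bond. At the transition state the labelled atoms bear about as much charge, signs aside, as at the reactant end of the path. In every 100 steps computed alike whose labelled atoms bear about as much charge, signs aside, at the transition state, acetonitrile in the conductor-like model lowers the barrier in 46, raises it in 18 and leaves it about the same in 36: this step belongs to the 46 with the lower barrier; in SMD acetonitrile lowers this step's barrier.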